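`C[C:7](C)(/[CH:4]=[CH:6]/O)[NH2:8]`

N8-C6 has to be made and C7-N8 has to be broken in `C[C:7](C)(/[CH:4]=[CH:6]/O)[NH2:8]>>C[C:7](C)=[CH:4][C@H:6](O)[NH2:8]`: how high is the barrier of this step, and what margin belongs on a further step of its class? A carbon-nitrogen bond forms, a carbon-nitrogen bond breaks, a carbon-carbon single bond becomes a double bond and a carbon-carbon double bond becomes a single bond: this step and the other members of its class, steps that start from one molecule, taken from two public data sets and computed anew, share this pattern of bonds. The class takes in which changing bonds share an atom and leaves out all else in a structure; in size the members go up to 9 non-hydrogen atoms.

The reactant is an open-chain enol. C7 is a quaternary carbon: it carries two methyl groups, the amino group with N8, and the vinylic carbon C4. C4 carries one hydrogen and is double-bonded to C6, which carries one hydrogen and the hydroxyl group; this double bond is drawn E. N8 is a primary amine nitrogen with two hydrogens, bonded to C7 alone, and C7 and C4 lie between it and C6. The amino group is carried from one end of the three-carbon chain C7, C4, C6 to the other. In the same step N8-C6 forms, C7-N8 breaks, C6-C4 drops to a single bond and C7-C4 rises to a double bond. At the saddle point the reacting atoms N8, C7, C4 and C6 form a ring of four atoms. The product is a hemiaminal: C6 now bears the amino group, the hydroxyl group and one hydrogen and is a stereocentre, and C7 is an alkene carbon, double-bonded to C4.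

One level throughout, B3LYP-D3(BJ)/def2-SVP, gas phase, geometries and harmonic frequencies included; in this class one molecule passes through the saddle point; each barrier is taken from the minimum at the reactant end of the path. At absolute zero the vibrations still hold energy, the zero-point energy; its change up to the saddle point corrects the electronic barrier. This step has an electronic barrier of 69.5 kcal/mol; with zero-point energy it stands at 67.4 kcal/mol: a correction of -2.1 kcal/mol. The class is counted over 165 steps: their median correction is -1.8 kcal/mol, and four in five of them fall between -2.9 kcal/mol and -1.1 kcal/mol; the step told here lies inside that range. On a further step of the class take 1.8 kcal/mol off the electronic barrier and keep a margin of 1.1 kcal/mol: that held in at least four of five counted steps. For this step the median correction gives 67.7 kcal/mol, the computed barrier 67.4 kcal/mol: a gap of 0.3 kcal/mol, inside the margin.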